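Bonds to make and break in `C[c:3]1[n:11][cH:10][cH:9][n:6][n:4]1.CC/[CH:5]=[CH:2]/C=O>>CC[C@H:5]1[C@:3]2(C)[N:11]=[CH:10][C@@H:9]([N:6]=[N:4]2)[C@@H:2]1C=O`: the new ones are C3-C5 and C9-C2, and none breaks outright.

The step drawn here, read from left to right, is a Diels-Alder reaction of an azine with an alkene.

Note to self, the structures one at a time. The azine is a six-membered ring with three nitrogens; going round, it reads C3, N11, C10, C9, N6, N4 and back to C3. N4 and N6 are neighbours, and N11 stands apart from them, between C3 and C10. The other molecule is an open-chain unsaturated aldehyde of five carbons, and its carbon-carbon double bond is C5-C2.

Now the four carbons that get new bonds, and what each carries. C3 has a methyl group and no hydrogen, and its ring neighbours are N4 and N11. C9 has a hydrogen and no other substituent, and its ring neighbours are N6 and C10. C5 has an ethyl group and a hydrogen. C2 has a formyl group and a hydrogen, so the aldehyde carbon is attached directly to a reacting atom. C3-C5 therefore joins the methyl-bearing ring carbon to the ethyl-bearing alkene carbon, and C9-C2 joins the ring carbon with the hydrogen to the formyl-bearing alkene carbon.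

The rest of the bookkeeping is changes of order. C5-C2 drops to a single bond. C3-N4 drops to a single bond, and so does N6-C9. C3-N11 drops to a single bond, and so does C10-C9. N4-N6 rises to a double bond, and N11-C10 rises to a double bond.

The product is a bicycle with C3 and C9 as bridgeheads. Three two-atom bridges link them: N4 and N6, N11 and C10, C5 and C2. Any two of these bridges, with the bridgeheads, make a six-membered ring. The nitrogen pair N4 and N6 stays in the product as one of the bridges. C3 now has four non-hydrogen neighbours: the methyl carbon, N4, N11 and C5. C9 has N6, C10, C2 and its hydrogen. C5 and C2 are now joined by a single bond, and each keeps its substituent and its hydrogen. C3, C9, C5 and C2 are all stereocentres in the drawn product.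

How far a bond has come means the share that it has made of its change in Wiberg bond order between the path's two ends; energies are electronic, at B3LYP-D3(BJ)/def2-SVP, in the gas phase, counted from the complex of the two partners.

27.1 kcal/mol is the barrier, 0.0 kcal/mol the reaction energy.

The saddle point has C3-C5 at 2.11 Å (bond order 0.42) and C9-C2 at 2.08 Å (bond order 0.42).

The 210 steps of its class, computed alike, have a median of 42% for how far the two forming bonds have come at the saddle point, and eight of ten lie between 39% and 44%; here it is 46% on the mean: this step lies over the upper end of that span.

Cut in two at their median reaction energy, -7.0 kcal/mol, these steps part so: the more downhill half has its saddle points at a median of 41%, the other half at 43%: in this class the bonds have come less far at the saddle points of the more downhill steps; this step is of the less downhill half.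

Three classes computed alike, in the order of their median reaction energies, each with that median and with the median of how far the bonds have come at its saddle points: 46 steps of the kind a 1,3-dipolar cycloaddition of a nitrile ylide to an alkyne: -91.5 kcal/mol, 16%; 90 steps of the kind a Wolff rearrangement: -23.2 kcal/mol, 40%; this step's own class, 210 steps: -7.0 kcal/mol, 42%.

In this step's class the bonds have come within 3 points of the class's median in eight of ten or more of the steps: so much to allow for on a next step of the class; less far the more downhill that next step is. For steps of this kind the more reliable ωB97M-V/def2-TZVP puts the reaction energy about 6 kcal/mol lower than B3LYP-D3(BJ)/def2-SVP does, which would make it about -6 kcal/mol for this step. At ωB97M-V/def2-TZVP the median reaction energy for this step's class would be about -13 kcal/mol in place of -7.0 kcal/mol. At ωB97M-V/def2-TZVP the median reaction energy for the Wolff rearrangement would be about -33 kcal/mol in place of -23.2 kcal/mol.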